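I begin with what the four paths share. Each one starts from the same two molecules: the diene `C[C:5]([CH:1]=[CH2:4])=[CH2:3]` and the partner with the ester group, `COC(=O)[CH:7]=[CH2:2]`. In each, the reacting atoms form a ring of six atoms at the transition state, and the ester's carbonyl group is s-cis to the reacting double bond beside it. Two new carbon-carbon bonds form on every path. C1-C5 rises to a double bond. C4-C1, C5-C3 and C7-C2 each drop to a single bond.

Now the fork. I fix the labels. C4 is the methylene end attached to C1. C3 is the methylene end attached to C5, and C5 bears the methyl group. On the other molecule, C7 bears the ester group and C2 is the methylene end. There are two ways to pair these ends.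

On the meta paths, C4-C2 and C3-C7 form. I write that change out on the endo meta member: `C[C:5]([CH:1]=[CH2:4])=[CH2:3].COC(=O)[CH:7]=[CH2:2]>>COC(=O)[C@@H:7]1[CH2:3][C:5](C)=[CH:1][CH2:4][CH2:2]1`. On the para paths, C4-C7 and C3-C2 form. I write that one out on the exo para member: `C[C:5]([CH:1]=[CH2:4])=[CH2:3].COC(=O)[CH:7]=[CH2:2]>>COC(=O)[C@@H:7]1[CH2:4][CH:1]=[C:5](C)[CH2:3][CH2:2]1`. Within each pair the same bonds form, and the two paths go by the names endo and exo. That gives four paths, and I take them one at a time.

The endo meta path ends at `COC(=O)[C@H]1CCC=C(C)C1`, the exo para path at `COC(=O)[C@@H]1CC=C(C)CC1`, the endo para path at `COC(=O)[C@H]1CC=C(C)CC1` and the exo meta path at `COC(=O)[C@@H]1CCC=C(C)C1`. Within each pair the products are drawn as mirror images, but the hand drawn is arbitrary, as each path gives both enantiomers. I count a ring of six atoms in every product.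

Three questions are open. How far has each new bond come at each transition state? How high is each barrier? Do the names meta, para, endo and exo separate the barriers?

I need my terms for the bonds. The bond orders are of Wiberg's kind, in the IAO basis and the charges are IAO charges, at B3LYP-D3(BJ)/def2-SVP.

I start with the endo meta path. C4-C2 has made 43% of its change in bond order at the transition state of the endo meta path, and C3-C7 has made 26% of its change in bond order. How high is this saddle point? I need a common zero for that. What follows is electronic energy at ωB97M-V/def2-TZVP on geometries from B3LYP-D3(BJ)/def2-SVP in the gas phase wherever nothing else is named, with each barrier counted from the separated molecules. In the calculation, this path has a barrier on the endo meta path of 17.1 kcal/mol in electronic energy above the separated molecules at ωB97M-V/def2-TZVP//B3LYP-D3(BJ)/def2-SVP in the gas phase.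

Next, the exo para path. C4-C7 has made 26% of its change in bond order at the transition state of the exo para path, and C3-C2 has made 44% of its change in bond order. Computed from the common zero, this path has a barrier on the exo para path of 17.9 kcal/mol in electronic energy above the separated molecules at ωB97M-V/def2-TZVP//B3LYP-D3(BJ)/def2-SVP in the gas phase.

I move on to the endo para path. C4-C7 has made 25% of its change in bond order at the transition state of the endo para path, and C3-C2 has made 44% of its change in bond order. The calculation gives this path a barrier on the endo para path of 16.8 kcal/mol in electronic energy above the separated molecules at ωB97M-V/def2-TZVP//B3LYP-D3(BJ)/def2-SVP in the gas phase.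

The exo meta path remains. C4-C2 has made 43% of its change in bond order at the transition state of the exo meta path, and C3-C7 has made 28% of its change in bond order. For this path I note a barrier on the exo meta path of 18.4 kcal/mol in electronic energy above the separated molecules at ωB97M-V/def2-TZVP//B3LYP-D3(BJ)/def2-SVP in the gas phase.

All four barriers are in hand. I set the two endo paths side by side. The endo para path and the endo meta path lie too close to name a winner: the barrier in electronic energy above the separated molecules at ωB97M-V/def2-TZVP//B3LYP-D3(BJ)/def2-SVP in the gas phase of the endo para path and that of the endo meta path lie 0.3 kcal/mol apart, which counts as about the same. Across the four paths, I note a range of 1.6 kcal/mol between the lowest and the highest value of the barrier in electronic energy above the separated molecules at ωB97M-V/def2-TZVP//B3LYP-D3(BJ)/def2-SVP in the gas phase in the series.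

Next I take exo against endo, one pair at a time. For the meta pair, the barrier in electronic energy above the separated molecules at ωB97M-V/def2-TZVP//B3LYP-D3(BJ)/def2-SVP in the gas phase on the exo meta path, 18.4 kcal/mol, is higher than that on the endo meta path, 17.1 kcal/mol. For the para pair, the barrier in electronic energy above the separated molecules at ωB97M-V/def2-TZVP//B3LYP-D3(BJ)/def2-SVP in the gas phase on the exo para path, 17.9 kcal/mol, is higher than that on the endo para path, 16.8 kcal/mol.

I go back to the two new bonds. Which one has come further at each saddle point? At the transition state of the endo meta path, C4-C2 is further along than C3-C7. At the transition state of the endo para path, C3-C2 is further along than C4-C7. At the transition state of the exo para path, C4-C7 is less advanced than C3-C2.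

Where do the saddle points stand along the paths? The transition state is early in all four paths.

One question is left, and it concerns the products. What does each path release once the ring is closed? I list them. In rising order of the reaction energy in electronic energy between the separate, relaxed molecules of the two sides at ωB97M-V/def2-TZVP//B3LYP-D3(BJ)/def2-SVP in the gas phase: the exo meta path, -47.1 kcal/mol, and the endo para path, -46.9 kcal/mol, and the exo para path, -46.9 kcal/mol, and the endo meta path, -46.8 kcal/mol, about the same. The gap between the mirror-image meta products can only come from the conformers computed.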